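`C[C:6](=O)[NH:5]C[CH:3]=[CH2:9]`

C6-C9 and N5-C3 have to be made and N5-C6 has to be broken in `C[C:6](=O)[NH:5]C[CH:3]=[CH2:9]>>C[C:6](=O)[CH2:9][C@H:3]1C[NH:5]1`. In this step a carbon-carbon bond forms, a carbon-nitrogen bond forms, a carbon-nitrogen bond breaks and a carbon-carbon double bond becomes a single bond; the steps of its class, steps that start from one molecule, taken from two public data sets and computed anew, all share this pattern of bonds between the same elements. Membership goes by the changing bonds and by which of them share an atom, not by what else the molecule bears; the largest member has 10 non-hydrogen atoms. The starting molecule is an open-chain secondary amide. C6 is its carbonyl carbon and bears the oxygen and a methyl group. N5 is the amide nitrogen and bears one hydrogen and a methylene group, and that methylene leads on to C3. C3 and C9 are the two carbons of the terminal alkene: C3 bears one hydrogen and C9 two. N5-C6 breaks, so the amide is lost. C6-C9 forms, and the acetyl group now stands on C9. N5-C3 forms at the other alkene carbon, and C3-C9 drops to a single bond. At the saddle point C6, N5, C3 and C9 form a ring of four atoms. The product is a ketone with a new ring of three atoms, an aziridine made of N5, C3 and the old chain methylene. N5 now bears the two ring carbons and its hydrogen, and C3 carries the side chain through C9, which links it to the carbonyl carbon C6. In this class one molecule passes through the saddle point; its barriers here are measured from the minimum at the reactant end of the path, at B3LYP-D3(BJ)/def2-SVP, gas phase, on that level's own geometries and harmonic frequencies. Zero-point energy is what a molecule's vibrations keep at absolute zero; a barrier takes in its change from starting point to saddle point. A correction of -1.6 kcal/mol leads from this step's barrier of 74.2 kcal/mol in electronic energy to 72.6 kcal/mol with zero-point energy. 180 of this class's steps give a median correction of -2.0 kcal/mol; their middle four fifths span -3.8 kcal/mol to -1.2 kcal/mol; the step told here lies inside that range. The rule to carry over: electronic barrier less 2.0 kcal/mol gives the barrier with zero-point energy, within 1.8 kcal/mol for at least four in five counted steps. On this step the rule predicts 72.2 kcal/mol, the calculation finds 72.6 kcal/mol, 0.4 kcal/mol away, inside the margin.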